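What bonds change in the step `[CH:7]#[N+:4][NH-:9].Fc1ccc([C:3]#[CH:6])cc1>>Fc1ccc(-[c:3]2[nH:9][n:4][cH:7][cH:6]2)cc1`, and how high is its barrier?

In `[CH:7]#[N+:4][NH-:9]` the two end atoms carry one hydrogen each, C7 at one end and N9 at the other, with N4 standing between them and bearing no hydrogen. C7 is joined to N4 by a triple bond and N4 to N9 by a single bond; N4 bears the formal positive charge and N9 the formal negative charge. In `Fc1ccc([C:3]#[CH:6])cc1` the two alkyne carbons differ: C3 bears the aryl ring, whose fluorine stands para to the point of attachment, and C6 is the terminal carbon with its one hydrogen.

As drawn, from left to right, this step is a 1,3-dipolar cycloaddition of a nitrile imine to an alkyne.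

Two new bonds link the two molecules. C7-C6 forms between the carbon end of the nitrile imine and the terminal alkyne carbon. N9-C3 forms between the nitrogen end of the nitrile imine and the alkyne carbon that bears the aryl ring. At the saddle point the reacting atoms C7, N4, N9, C3 and C6 form a ring of five atoms. C7-N4 is drawn as a triple bond in the nitrile imine and C6-C3 as a triple bond in the alkyne; on the right of the arrow each of them is a ring bond. N4-N9 links the same two nitrogen atoms on both sides. The formal charges on N4 and N9 are gone on the right. The product holds a new five-membered ring with its two nitrogen atoms side by side: N9 bears its hydrogen, C3 the aryl ring, and C6 and C7 one hydrogen each.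

Electronic energies in the gas phase, barriers from the separated molecules; both levels on geometries from B3LYP-D3(BJ)/def2-SVP. At B3LYP-D3(BJ)/def2-SVP this step's barrier is 5.6 kcal/mol, at B3LYP-D3(BJ)/def2-TZVP 8.0 kcal/mol: a move by +2.4 kcal/mol. Among the 103 steps of its class computed alike the median move is +2.5 kcal/mol; between +2.0 kcal/mol and +3.6 kcal/mol lie eight of ten: this step lies inside that span. A next step of this class computed alike: its barrier at B3LYP-D3(BJ)/def2-SVP plus the class's median, give or take 1.1 kcal/mol, is what to expect at B3LYP-D3(BJ)/def2-TZVP: it held in eight of ten or more of these steps. For this step too the sum came within the allowance: 8.1 kcal/mol, 0.1 kcal/mol from its barrier at B3LYP-D3(BJ)/def2-TZVP; without the median added the miss is 2.4 kcal/mol; this step is itself among the 103 steps counted.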